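`C[C:9]1=[C:2](c2ccccn2)[CH2:7]O[CH2:1]1>>C[c:9]1[c:2](-c2ccccn2)[cH:7]o[cH:1]1.[H][H]`

`CC(C)(C)[C:2]1=[C:9](C)[CH2:1]O[CH2:7]1>>CC(C)(C)[c:2]1[c:9](C)[cH:1]o[cH:7]1.[H][H]`

Taken from left to right as drawn, the one reaction is a loss of dihydrogen from a five-membered ring (a 1,4-elimination across the ring) and so is the other.

In the 2-pyridyl member and the tert-butyl member alike, the left-hand side is a single molecule: a five-membered ring of four carbons and one oxygen, in which the oxygen is bonded to the two methylene carbons C1 and C7, C2 and C9 share the ring double bond, and C9 bears a methyl group. The right-hand side of each holds two molecules: dihydrogen and a furan ring built from the same five ring atoms. H7-H1 forms, while H7-C7 and C1-H1 break. In the furan ring as drawn, C2-C9 drops to a single bond, and C7-C2 and C9-C1 each rise to a double bond. The one group that differs between the members stands on C2, on the left-hand side and on the right-hand side alike: a 2-pyridyl group, joined through the ring carbon next to its nitrogen, in the 2-pyridyl member, and a tert-butyl group, joined through its quaternary carbon, in the tert-butyl member. C2 is itself an atom of C2-C9 and C7-C2, and it is the neighbour of C7, which carries H7 on the left-hand side. C9 stands between C2 and C1, the carbon that carries H1 on the left-hand side.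

Either member's reaction energy is a difference between the separate, relaxed molecules of the two sides: right-hand side less left-hand side; the four reaction energies are computed at B3LYP-D3(BJ)/def2-SVP for the gas phase; lower means further towards the negative; at 1.0 kcal/mol or less apart, two reaction energies are too close to call; the structures of reactants and products were optimised once, at B3LYP-D3(BJ)/def2-SVP, and their harmonic frequencies come from that level too; in the free energies the temperature is 298.15 K and each molecule is an ideal gas at 1 atm; both reactions split one molecule into two; the entropy gained with the new free motion enters only the free energy, with a minus sign.

The 2-pyridyl member's reaction energy in electronic energy amounts to 14.8 kcal/mol, the tert-butyl member's to 12.3 kcal/mol: the tert-butyl member is lower in reaction energy by 2.5 kcal/mol.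

The reaction energies in free energy are -0.5 kcal/mol (the 2-pyridyl member) and -1.2 kcal/mol (the tert-butyl member): too close to call, the difference being 0.7 kcal/mol.

Run the tert-butyl member's reaction forwards and the 2-pyridyl member's backwards, on paper: the energy of that exchange is the tert-butyl member's reaction energy less the 2-pyridyl member's.

The 2-pyridyl member's reaction energy shifts by -15.3 kcal/mol between electronic energy and free energy; the tert-butyl member's shifts by -13.5 kcal/mol; that takes the difference from -2.5 kcal/mol to -0.7 kcal/mol: a change of 1.8 kcal/mol.

From 178 reactions of this class 213 pairs were formed and counted: this change of the kind of energy shifts a reaction energy by 14.7 kcal/mol and the difference within a pair by 0.2 kcal/mol, median sizes; in eight pairs out of ten the difference changes by at most 0.4 kcal/mol; of 88 pairs with a lower member in electronic energy, that member is still the lower in free energy in 74, the other one in none, and the call is too close in 14; this pair was itself counted.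

For one more pair from the class, the difference in electronic energy serves as the estimate in free energy, to within 0.4 kcal/mol eight times out of ten; of the 88 ranked pairs the ranking survives in 74; one reaction energy alone shifts by 14.7 kcal/mol in the median, at least double the 0.2 kcal/mol of a difference; agreement between the two settings is counted; the accuracy of the harmonic treatment is a separate matter.

Carried over unchanged, this pair's difference would be off by 1.8 kcal/mol, outside the 0.4 kcal/mol allowed; the tert-butyl member lies lower in electronic energy, while in free energy no lower member can be named.

How often such an estimate holds was counted on some computed cases of the class; for further cases it may hold less often.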